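`C[Si](C)(C)[C@H:2]1[C:3](=O)[CH:1]=[C:4]1c1ccco1`

A trimethylsilyl group and one hydrogen sit on C2, a furan ring is attached to C4 through its carbon next to oxygen, one hydrogen sits on C1, and C3 carries the carbonyl oxygen: `C[Si](C)(C)[C@H:2]1[C:3](=O)[CH:1]=[C:4]1c1ccco1>>C[Si](C)(C)/[CH:2]=[C:4](\c1ccco1)[CH:1]=[C:3]=O`.

As drawn, from left to right, this step is an electrocyclic ring opening of a cyclobutenone to a vinylketene.

How is the reactant built? Its ring has four carbon atoms. Going round it, C2 is joined to C3, C3 to C1, C1 to C4, and C4 back to C2. The bond between C1 and C4 is the ring's double bond, and the remaining ring bonds are single. C2 is the ring's one stereocentre as drawn.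

Which bond is cut? C3-C2 breaks. It is the single bond joining the carbonyl carbon to the carbon that bears silicon. No bond forms between atoms that were apart in the reactant, and the four ring carbons stay linked as the chain C2, C4, C1, C3. The furan ring and the trimethylsilyl group keep all their bonds as drawn.

What becomes of the remaining bonds of the ring? C3-C1 rises to a double bond. C4-C2 rises to a double bond. C1-C4 drops to a single bond.

What is new in the product? The open chain ends in a ketene: C3 now bears its oxygen and C1 by two double bonds, and C1 keeps its hydrogen. At the other end, C2 bears the trimethylsilyl group and its hydrogen, and is doubly bonded to C4, which bears the furan ring.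

Counted from the reactant at its lowest located minimum; in this class one molecule passes through the saddle point; all at B3LYP-D3(BJ)/def2-SVP in the gas phase, the geometries and harmonic frequencies too.

Vibrations keep half a quantum each even at absolute zero: the zero-point energy; its change on the way to the saddle point goes into the barrier.

The barrier goes from 24.2 kcal/mol in electronic energy to 22.6 kcal/mol with zero-point energy: by -1.6 kcal/mol.

Four in five of 606 counted reactions of the class show a correction from -1.9 kcal/mol to -1.5 kcal/mol, median -1.7 kcal/mol.

Taking 1.7 kcal/mol off the electronic barrier of each of these reactions gave the one with zero-point energy to within 0.2 kcal/mol in at least four cases in five: the margin to keep.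

Here: 22.5 kcal/mol with the median correction, 22.6 kcal/mol by the calculation: 0.1 kcal/mol apart, inside the margin.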